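`c1ccc([C:7]([CH:1]=[CH2:3])=[CH2:5])cc1.N#C[C:8]#[CH:9]>>N#C[C:8]1=[CH:9][CH2:3][CH:1]=[C:7](c2ccccc2)[CH2:5]1`

`CC(C)(C)[C:7]([CH:1]=[CH2:3])=[CH2:5].N#C[C:8]#[CH:9]>>CC(C)(C)[C:7]1=[CH:1][CH2:3][CH:9]=[C:8](C#N)[CH2:5]1`

Taken from left to right as drawn, each of the two reactions is a Diels-Alder reaction with an alkyne as the dienophile.

The phenyl member and the tert-butyl member share their left-hand alkyne, and their diene chain has the same labelled carbons. That alkyne carries the cyano group on C8 and a hydrogen on C9. Beside it stands the diene, its chain running C5, C7, C1, C3, with double bonds at C7-C5 and C3-C1. The right-hand side of each reaction is one molecule with a six-membered ring, made up of C8, C9, C3, C1, C7 and C5. Two bonds are there that the left-hand side lacks: C3-C9 and C5-C8 form. Nothing comes apart completely, but three multiple bonds are gone as drawn: C7-C5 and C3-C1 each drop to a single bond, and the triple bond C9-C8 is now a double bond. C1-C7 rises to a double bond. Now the one changed group: phenyl in the phenyl member, tert-butyl in the tert-butyl member. On both sides it sits on C7, itself an atom whose bonds change. C7 is also next to C5, one end of the new C5-C8 bond. The new C3-C9 bond lies further off.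

Lower means more negative or less positive, and a lower member is named only where the two differ by more than 1.0 kcal/mol; reactants and products keep their gas-phase structures, and the solvent model is applied to these in a single-point calculation; for both members the reaction energy is taken between the separate, relaxed molecules of the two sides, right-hand side less left-hand side; what is compared throughout is the electronic reaction energy at B3LYP-D3(BJ)/def2-SVP.

In the gas phase the reaction energy of the phenyl member is -70.1 kcal/mol and that of the tert-butyl member -71.7 kcal/mol: the tert-butyl member is lower in reaction energy by 1.6 kcal/mol.

The phenyl member has a reaction energy of -70.2 kcal/mol in a conductor-like polarizable continuum model of toluene, the tert-butyl member one of -71.6 kcal/mol: a difference of 1.4 kcal/mol, and the tert-butyl member lies lower.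

The tert-butyl member's reaction energy less the phenyl member's equals the energy of an exchange on paper, in which the tert-butyl member's reaction runs forwards and the phenyl member's backwards.

Between the gas phase and the conductor-like model of toluene the shifts in reaction energy are -0.1 kcal/mol for the phenyl member, +0.1 kcal/mol for the tert-butyl member; the difference was -1.6 kcal/mol and becomes -1.4 kcal/mol: a change of 0.2 kcal/mol.

For this class the count runs over 112 pairs, which draw on 157 reactions: one reaction energy shifts by 0.5 kcal/mol and a pair's difference by 0.2 kcal/mol (median sizes); in eight pairs out of ten the difference changes by 0.4 kcal/mol at most; for the 92 pairs that can be ranked in the gas phase, the ranking in the conductor-like model of toluene is the same in 87, reversed in none and too close to call in 5; this pair was itself counted for the class.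

For one more pair from the class, take the difference as it stands in the gas phase and use that value in the conductor-like model of toluene: eight pairs out of ten stay within 0.4 kcal/mol; in 87 of the 92 ranked pairs the lower member stays the same; a difference changes by 0.2 kcal/mol in the median, a reaction energy on its own shifts by 0.5 kcal/mol: at least twice as much; the 0.4 kcal/mol reflects how the differences scatter, not how accurate the continuum model is.

Carried over unchanged, this pair's difference would be off by 0.2 kcal/mol, within the 0.4 kcal/mol allowed; the tert-butyl member stays the lower member, in the gas phase and in the conductor-like model of toluene.

How often such an estimate holds was counted on some computed cases of the class; for further cases it may hold less often.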